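`c1(ccc(N(C(c2ccccc2)=O)C[CH:4]=[CH2:9])[c:2]c1Nc1ncnc2cc(OCC3CCN(CC3)C)c(OC)cc12)F`

A: I have this aryl radical drawn next to an allyl group. How do I read the step from the structures?

B: Take one pointed question: how close do C2 and C4 come at the transition state, and what does that closure cost? The reaction as drawn is `c1(ccc(N(C(c2ccccc2)=O)C[CH:4]=[CH2:9])[c:2]c1Nc1ncnc2cc(OCC3CCN(CC3)C)c(OC)cc12)F>>[C@H:4]1(CN(C(c2ccccc2)=O)c2ccc(c(Nc3ncnc4cc(c(cc34)OC)OCC3CCN(C)CC3)[c:2]21)F)[CH2:9]`. The change drawn is a closure of a five-membered ring by an aryl radical onto an allyl group.

Start with the atoms. C2 is the ring carbon with the open valence in the reactant. One neighbour of C2 carries the amide nitrogen, and the other carries the bridging amino group. The fluorine stands on the ring carbon next to that second neighbour. The amide nitrogen holds a benzoyl group and the allyl group, whose chain runs from a methylene to C4 and on to the terminal C9. Comparing the two sides, C4-C2 is the new bond, and C9-C4 drops to a single bond. The product has the open valence on C9.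

How far apart are the two reacting carbons at the transition state, and how much has the alkene bond stretched there? In the optimised structures, the alkene has C9-C4 at 1.33 Å in the path's first minimum. The forming bond shows a C4-C2 separation of 2.35 Å in the transition structure, with C9-C4 measuring 1.34 Å in the transition structure. The new ring then has a C4-C2 separation of 1.52 Å at the product end of the path, with C9-C4 at 1.48 Å at the path's end.

Now the energies: counting starts at the starting minimum, with gas-phase electronic energy. The source of the coordinates and energies is the neural network potential OrbMol v2. How high is the climb? The closure has a barrier of 1.1 kcal/mol. And where does the step finish? The calculation puts it at a reaction energy of -34.1 kcal/mol between the path's two minima. The path started from a single initial conformer. The potential was built to copy ωB97M-V with def2-TZVPD.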